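Start with what sits on the reacting atoms in `C[C+]([CH:5]=[CH2:7])[C:3](F)=[CH2:9]>>CC1=[C:3](F)[CH2:9][CH2:7][CH+:5]1`. On the left is a chain of five carbons with a positive charge on its middle carbon, and that middle carbon also holds a methyl group. C3, on one side of the charged carbon, carries a fluorine and is double-bonded to the methylene end C9. C5, on the other side, carries a single hydrogen and is double-bonded to the methylene end C7. The two ends of the chain, C7 and C9, are plain methylene carbons with two hydrogens each. The fluorine stands on the neighbour of C9, and the methyl group stands on the carbon between C3 and C5.

As drawn, from left to right, this step is a 4 pi electrocyclic ring closure of a pentadienyl cation.

Tracing the bonds across the arrow is straightforward. The two ends of the chain meet, and C7-C9 is the new bond. That closes a ring of five carbons: C3, C9, C7, C5 and the carbon bearing the methyl group. The methyl group stays on that carbon, outside the ring, and the fluorine stays on C3. Nothing leaves the molecule: the same six carbons, the same fluorine and the same eight hydrogens appear on both sides, so the product is an isomer of the starting cation. C7-C5 drops to a single bond. C3-C9 drops to a single bond. No bond breaks in the drawing. The double bond of the product stands inside the ring, between C3 and the methyl-bearing carbon, so fluorine and methyl sit on the two ends of one double bond. The formal positive charge has moved as well: it sat on the middle carbon of the chain, and in the product it stands on C5, a ring carbon with one hydrogen, flanked by the methylene C7 and the methyl-bearing carbon. C9 and C7 are neighbouring methylene groups in the ring, with C9 joined to C3 and C7 joined to C5. The bond to watch along the path is C7-C9, the link between the two methylene ends.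

At B3LYP-D3(BJ)/def2-SVP in the gas phase: electronic energies, counted from the minimum at the reactant end of the path; a bond's progress is the share made of its change in Wiberg bond order between the path's two ends. 6.9 kcal/mol up to the saddle point, -29.3 kcal/mol from end to end of the path. At the saddle point C7-C9 measures 2.35 Å (bond order 0.34). The 180 steps of its class, computed alike, have a median of 29% for how far the forming bond has come at the saddle point, and eight of ten lie between 21% and 43%; here it is 28%: this step lies inside that span. These steps split at their median reaction energy, -21.1 kcal/mol: the more downhill half has its saddle points at a median of 25%, the other half at 38%: in this class the bonds have come less far at the saddle points of the more downhill steps; this step is of the more downhill half. Beside two other classes computed alike, from the most downhill on, each with its median reaction energy and the median of how far the bonds have come at its saddle points: a 1,3-dipolar cycloaddition of a nitrile sulfide to an alkyne, 382 steps: -75.1 kcal/mol, 18%; this step's class, 180 steps: -21.1 kcal/mol, 29%; a ring opening of an aziridine to an azomethine ylide, 51 steps: -1.2 kcal/mol, 58%. Within 14 points of the median of this step's class: there lie eight of ten or more of its steps, and so much a next step of the class has to allow for; less far the more downhill that next step is. At the more reliable ωB97M-V/def2-TZVP the median reaction energy for the 1,3-dipolar cycloaddition of a nitrile sulfide to an alkyne would be about -83 kcal/mol in place of -75.1 kcal/mol. At ωB97M-V/def2-TZVP the median reaction energy for the ring opening of an aziridine to an azomethine ylide would be about +7 kcal/mol in place of -1.2 kcal/mol, so over half of the steps counted for it are uphill, not downhill.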